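Notes on this shift, for later. What the forecaster could see: the two structures, the list of bonds that change, the level and the medium. What it could not see: any number from the calculation.

The step as drawn is `C[CH2:7][CH2:9]/[N:6]=[N:1]\N>>C[CH2:7][N:6]([N:1]=[NH2+])[CH2-:9]`. In the reactant, C9 is a methylene bonded to C7 and N6, and C7 is a methylene that also carries the terminal methyl. N6 is double-bonded to N1, and N1 carries the terminal nitrogen. In the product, C7 is bonded to N6, and C9 is a methylene end with a formal negative charge. N1 is double-bonded to the terminal nitrogen, which has a formal positive charge. So a neutral molecule goes to a product drawn with two formal charges. C7-N6 forms, C9-C7 breaks, and N1-N6 drops to a single bond. C9-N6 is drawn single on both sides. Three of the four labelled atoms form a ring at the transition state, and a bond that changes lies outside it.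

The forecaster pictured a three-centre migration of C7 across the C9-N6 bond. The forecaster reasoned that nothing along the way would stabilise this shift. A saturated alkyl group would have no lone pair to assist the bridging. The forecaster mistakenly thought that C9 would be left as a primary carbanion with no conjugation; the drawn product is a resonance form of an azomethine imine, in which C9 is conjugated through N6 with N1. The forecaster argued, also mistakenly, that the lone pair on N6 would have to give up its conjugation with the azo unit; in the reactant N6 is itself an azo nitrogen, and its lone pair lies in the plane, outside the π system. The forecaster judged that the electrons of the breaking bond would stay on carbon, and it thought this the reverse of what electronic preference would favour. The forecaster inferred its figure for the barrier from these points. The forecaster reasoned that a charge-separated product lying above the reactant would bring the transition state late, so that it would resemble the zwitterion. In such a structure the forming C7-N6 bond should be a stretched single bond. The breaking C9-C7 bond should be well extended, and it should still be the longer of the two.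

Now the optimised structures, bond by bond. Start with the new bond: the calculation has C7-N6 measuring 1.48 Å at the product end of the path and C7-N6 measuring 2.05 Å at the transition state. The forecast of 1.95 Å for C7-N6 came out 0.10 Å too short, which counts as a hit. Turning to the other bond on the list, the pair is C9-C7 measuring 1.54 Å at the reactant end of the path and C9-C7 measuring 2.32 Å at the transition state. The forecast of 2.05 Å for C9-C7 came out 0.27 Å too short.

Next, the electrons. Bond orders are Wiberg bond orders in the IAO basis and charges are IAO charges. How far have the bonds come? The same structure carries a bond order of 0.37 for C7-N6 at the transition state and a bond order of 0.40 for C9-C7. Beside these stand a bond order of 1.33 for C9-N6 and a bond order of 1.61 for N1-N6. C7-N6 has covered 38% of the way to its product bond order, and C9-C7 has covered 60% of the way to its product bond order. The two forming and breaking bonds have made 49% of their change in bond order on average. As for the position of this structure on the path, the blind forecast that the transition state would be late does not hold: the saddle point is central. C9-C7 is further along than C7-N6 at the transition state. The path runs in one stage.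

Three atoms are worth noting down for charge. For C9 the calculation has a charge of -0.17 e on C9 at the reactant end of the path and a charge of -0.27 e on C9 at the transition state. C7 carries a charge of -0.22 e on C7 at the reactant end of the path and a charge of -0.14 e on C7 at the transition state. N6 shows a charge of -0.20 e on N6 at the reactant end of the path and a charge of -0.04 e on N6 at the transition state.

Then the energies. Unless something else is named, an energy here is an electronic energy at B3LYP-D3(BJ)/def2-SVP in the gas phase, and a barrier is counted from the minimum at the reactant end of the path. The step comes with a 19.4 kcal/mol reaction energy in electronic energy between the minima at the two ends of the path at B3LYP-D3(BJ)/def2-SVP in the gas phase. The climb comes out as a barrier of 83.3 kcal/mol in electronic energy above the minimum at the reactant end of the path at M06-2X/def2-TZVP//B3LYP-D3(BJ)/def2-SVP in the gas phase. A second estimate is a barrier of 83.9 kcal/mol in electronic energy above the minimum at the reactant end of the path at ωB97M-V/def2-TZVP//B3LYP-D3(BJ)/def2-SVP in the gas phase. The third figure is a barrier of 79.4 kcal/mol in electronic energy above the minimum at the reactant end of the path at B3LYP-D3(BJ)/def2-SVP in the gas phase. The blind forecast of 68.0 kcal/mol for the barrier in electronic energy above the minimum at the reactant end of the path at B3LYP-D3(BJ)/def2-SVP in the gas phase came out 11.4 kcal/mol too low.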